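`CC(=O)c1ccccc1-[c:6]1[n:4][n:8][n:5](C)[n:9]1`

On the tetrazole ring of the reactant, N5 carries a methyl group and C6 carries a benzene ring. That benzene ring bears an acetyl group on the carbon next to the one joined to C6. N9 stands between C6 and N5, while N4 and N8 fill the other side of the ring, bonded to each other. The step as drawn is `CC(=O)c1ccccc1-[c:6]1[n:4][n:8][n:5](C)[n:9]1>>CC(=O)c1ccccc1[C:6]#[N+:9][N-:5]C.[N:4]#[N:8]`. As drawn, from left to right, this step is a loss of dinitrogen from a 2,5-disubstituted tetrazole to a nitrile imine.

Which bonds have to go? Two break, C6-N4 and N5-N8. N4 and N8 then leave as one molecule of dinitrogen, and C6, N9 and N5 stay in the chain of the other product, with the acetyl-bearing benzene ring on C6 and the methyl group on N5.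

How hard should that be? The forecaster reasoned that the ring would lose its stabilisation in the transition state before the new dinitrogen could repay it. It expected little help from the benzene ring on C6, which the acetyl group would make electron-poor. The forecaster judged that the methyl group on N5 would donate only weakly, so neither group should ease the barrier.

Which bond should go ahead? The forecaster reasoned that N5-N8 would be the weaker bond and the easier to stretch. It expected N5-N8 to lengthen earlier, with C6-N4 following as the fragments moved apart.

Where should the saddle stand, and what shape should the path have? The forecaster judged the step to be uphill in electronic energy, so the transition state should be central. It pictured both bonds breaking across a single saddle with no hidden intermediate, so the path should run in one stage.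

The atoms to watch along the path are C6, N4, N5 and N8. For the energies, barriers are counted from the minimum at the reactant end of the path; unless something else is named they are given in electronic energy, in the gas phase, at B3LYP-D3(BJ)/def2-SVP. Bond orders are Wiberg bond orders in the IAO basis. In the calculation, 3% into the stretch of the path in which the bonds change, the electronic energy at B3LYP-D3(BJ)/def2-SVP in the gas phase stands at 11.4 kcal/mol above the minimum at the reactant end of the path; C6-N4 is 1.38 Å long (bond order 1.27), N5-N8 is 1.44 Å long (1.16).

Then C6-N4 and N5-N8 once more in the calculation. 51% into that stretch the energy stands at 42.5 kcal/mol; C6-N4 is 1.74 Å long (bond order 0.61), N5-N8 is 2.09 Å long (0.39). The point at 51% of that stretch is not the path's end: its energy stands 25.9 kcal/mol above the minimum at the product end of the path. The calculation assigns the step a 16.6 kcal/mol reaction energy in electronic energy between the minima at the two ends of the path at B3LYP-D3(BJ)/def2-SVP in the gas phase.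

Where does the transition state lie? The transition state lies at 54% of the stretch of the path in which the bonds change. Now its character by bond order. The blind forecast that the transition state would be central does not hold: the two breaking bonds have made 66% of their change in bond order at the transition state, on average: by that measure (under 40% early, over 60% late) it is late; where it lies on the way, in per cent of the stretch, is another measure.

Do C6-N4 and N5-N8 change together or one after the other? The blind forecast that N5-N8 would change before C6-N4 along the path has the numbers leaning in its favour: they put N5-N8 ahead, though not by enough on every measure for a firm call.

And the shape of the path? The forecast that the path would run in one stage holds: along the path the bonds change in one stage.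

How high is the climb? The calculation gives a 51.9 kcal/mol barrier in electronic energy above the minimum at the reactant end of the path at ωB97M-V/def2-TZVP//B3LYP-D3(BJ)/def2-SVP in the gas phase. The path itself carries a 42.7 kcal/mol barrier in electronic energy above the minimum at the reactant end of the path at B3LYP-D3(BJ)/def2-SVP in the gas phase. The blind forecast of 42.0 kcal/mol for the barrier in electronic energy above the minimum at the reactant end of the path at B3LYP-D3(BJ)/def2-SVP in the gas phase came out 0.7 kcal/mol too low, which counts as a hit.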